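Look at the reaction as drawn: `c1(ccn[c:6](c1)[Cl:2])C(N(C(=S)OCCN1C(=O)c2c(C1=O)cccc2)c1ccc(cc1)Cl)=O.c1c[n-:3]cc1>>c1c(c[c:6](-[n:3]2cccc2)nc1)C(N(C(=S)OCCN1C(=O)c2c(cccc2)C1=O)c1ccc(cc1)Cl)=O.[Cl-:2]`. The forecaster thought that the ring nitrogen of the pyrrolide would attack C6, the carbon that bears chlorine, and expel chloride. As drawn, the step is an attack of an anionic nucleophile at a halogen-bearing aromatic carbon.

What did the forecaster make of the pyridine ring? It reasoned that the ring nitrogen next to C6 could take up negative charge as N3 adds. It also reasoned that the carbonyl group on the ring would help only through its inductive pull. And the pyrrolide, what would you say of that? The forecaster judged it a poor nucleophile for an anion because its charge is spread over the five-membered ring. Attack should therefore cost real energy, and the forecaster expected little return in the adduct.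

What should the top of the climb look like? The forecaster expected a single transition state and no deep intermediate, given a good leaving group and no strong acceptor of charge. It pictured the new bond well developed there and the carbon-chlorine bond moderately stretched.

How high would you put the barrier? The forecaster reasoned that contacts between the anion and the polar substrate would be partly lost at the saddle point, and that this loss would raise the barrier. It also reasoned that the anion should stay reactive in the gas phase.

Now put the reasoning aside and turn to the calculation. A neural network potential named OrbMol v2 gave coordinates and energies. Gas-phase electronic energy is meant, counted from the partners' complex.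

You asked how high, so take the barrier. The calculation yields a 9.0 kcal/mol barrier. The blind forecast of 15.0 kcal/mol for the barrier proved 6.0 kcal/mol too high. For the step as a whole, you have a -43.2 kcal/mol reaction energy, from start to end of the path, where the products remain together as one complex. A single arrangement and conformer of the partners was followed, and a lower one is not ruled out.

Next, the two bonds that change. GFN2-xTB provided the Wiberg bond orders and the charges. The computed structure carries a C6-N3 bond order of 0.34 in the transition state and a C6-Cl2 bond order of 0.92.

What about the lengths? Begin with the new bond, which shows C6-N3 at 1.41 Å in the path's last minimum and a C6-N3 distance of 2.05 Å in the transition state. The guess of 1.76 Å for C6-N3 lay 0.29 Å too short.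

And the bond to chlorine? Here you read a C6-Cl2 distance of 1.74 Å at the reactant end and a C6-Cl2 distance of 1.78 Å at the saddle point. The forecast of 2.08 Å for C6-Cl2 proved 0.30 Å too long. The potential imitates ωB97M-V with def2-TZVPD. The energy of the saddle point was lowered by three tenths of a kcal/mol, a shift fitted to DFT on like steps.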